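Note to self: start with the drawing, `FC(F)(F)c1ccc(/[CH:7]=[CH:8]/[CH:3]=[CH:1]\[CH:9]=[CH2:6])cc1>>FC(F)(F)c1ccc([C@@H:7]2[CH2:6][CH:9]=[CH:1][CH:3]=[CH:8]2)cc1`, and look at what sits on the carbons that react. At one end of the chain is C7, which bears a hydrogen and an aryl group. That aryl group is a benzene ring with a trifluoromethyl group para to the ring carbon attached to C7. At the other end is C6, a plain methylene end with two hydrogens. Between them come C8, C3, C1 and C9, in that order along the chain, and each of these four bears one hydrogen and nothing else. Beyond hydrogen, then, the aryl group on C7 is the one substituent on the reacting carbons, and C8 stands next to that substituted carbon.

The reactant is an open chain of six carbons with three double bonds in alternation: C8-C7, C1-C3 and C6-C9. As drawn, C8-C7 is trans and C1-C3 is cis, while C6-C9 ends in the methylene. The product, `FC(F)(F)c1ccc([C@H]2C=CC=CC2)cc1`, holds a six-membered carbon ring with two double bonds.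

As drawn, from left to right, this step is a 6 pi electrocyclic ring closure.

Now the bond bookkeeping. One bond forms: C6-C7 closes the ring by joining the two ends of the chain. Nothing breaks as drawn, and the other five bonds change order. C6-C9 drops to a single bond, C1-C3 drops to a single bond, and C8-C7 drops to a single bond. C9-C1 rises to a double bond, and C3-C8 rises to a double bond. Going round the product ring, the atoms run C7, C6, C9, C1, C3, C8 and back to C7, with the double bonds at C9-C1 and C3-C8. Count check: three double bonds in the chain become two double bonds plus the new single bond C6-C7.

Every chain carbon keeps its hydrogens, and the aryl group stays on C7 throughout. C7 ends up bonded to C6, C8, its hydrogen and the aryl group. It is the one stereocentre of the product, and the drawing gives it one defined configuration. C6 becomes a ring methylene between C7 and C9.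

Counted from the minimum at the reactant end of the path, the energies are electronic, at B3LYP-D3(BJ)/def2-SVP in the gas phase; how far a bond has come is measured by the share made of its change in Wiberg bond order from end to end of the path. The barrier comes to 18.8 kcal/mol, the reaction energy to -19.3 kcal/mol. The saddle point in numbers: C6-C7 2.28 Å (bond order 0.40). There the forming bond has come 39% of its way; in its class, 174 steps computed alike, the median is 40% and eight of ten lie between 37% and 41%: this step lies inside that span. Halved at the median of their reaction energies, -22.7 kcal/mol, these steps show a median of 41% at the saddle points of the more downhill half and of 39% in the other half: 2 points apart, the more downhill half the further along, but step by step the tie is weak (a correlation of -0.45 between reaction energy and progress; short of -0.50): in this class the two halves do not part clearly; this step is of the less downhill half. Three classes computed alike, in the order of their median reaction energies, each with that median and with the median of how far the bonds have come at its saddle points: a 1,3-dipolar cycloaddition of an azomethine imine to an alkene, 120 steps: -37.5 kcal/mol, 31%; this step's class, 174 steps: -22.7 kcal/mol, 40%; a loss of carbon monoxide from a pyrrole-2,3-dione to an imidoylketene, 49 steps: +39.7 kcal/mol, 75%. In this step's class the bonds have come within 3 points of the class's median in eight of ten or more of the steps: so much to allow for on a next step of the class. At the more reliable ωB97M-V/def2-TZVP the median reaction energy for the loss of carbon monoxide from a pyrrole-2,3-dione to an imidoylketene would be about +31 kcal/mol in place of +39.7 kcal/mol.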